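In the reactant `C[CH:2]([C:4]#[C:6][NH2:7])[CH2:9]N`, C2 is a saturated carbon that bears a methyl group, one hydrogen, the aminomethyl carbon C9 and the alkyne carbon C4. C4 is triply bonded to C6, and C6 bears the amino nitrogen N7. In the product `C/[CH:2]=[C:4](\[C-:6]=[NH2+:7])[CH2:9]N`, C9 with its amino group is attached to C4. The step is therefore a shift of the aminomethyl group between neighbouring carbons: C9-C4 forms and C2-C9 breaks. As drawn, C2-C4 rises to a double bond, C4-C6 drops to a single bond, and N7-C6 rises to a double bond, which leaves a formal negative charge on C6 and a formal positive charge on N7. The three carbons C2, C4 and C9 make up a three-membered ring at the saddle point.

Several things are open. How close is C9 to each of its two partners at the saddle point? Which of the two bonds to C9 has come further? How much of the change in the chain from C2 to N7 is already visible there?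

On the distances, the calculation finds that C9-C4 at the transition state, 1.99 Å, is shorter than C2-C9, 2.26 Å. For what comes next, by bond order is meant the Wiberg bond order in the IAO basis, by charge the IAO charge, at B3LYP-D3(BJ)/def2-SVP on the data set's geometries. On the comparison of the two bonds to C9: C2-C9 is further along than C9-C4 at the transition state. In shares of the change, C2-C9 has made 66% of its change in bond order at the transition state, and C9-C4 has made 41% of its change in bond order. For the two bonds to the migrating carbon the calculation gives a C9-C4 bond order of 0.41 and a C2-C9 bond order of 0.33. As to the position of the saddle point between the two sides, the transition state is central. For the chain the calculation gives a C2-C4 bond order of 1.35 at the transition state, a C4-C6 bond order of 1.90 and an N7-C6 bond order of 1.32.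

What does it cost to hold a carbon between two others in this manner? A convention applies to the energies: unless something else is named, an energy here is an electronic energy at B3LYP-D3/TZVP in the gas phase, and a barrier is counted from the reactant as the data set optimised it on its own. The energies are the RGD1 data set's own, at B3LYP-D3/TZVP; the set assigned the saddle point to this reaction with a trained classifier and reports no path followed from it at a DFT level; bond orders and charges are ours, at B3LYP-D3(BJ)/def2-SVP on the data set's geometries. For the forward direction the calculation gives a barrier of 66.5 kcal/mol in electronic energy at B3LYP-D3/TZVP in the gas phase (above the reactant as the data set optimised it on its own). How do the two sides compare, given the formal charges drawn in the product? The calculation gives a reaction energy of 8.7 kcal/mol in electronic energy at B3LYP-D3/TZVP in the gas phase (between the molecules of the two sides, each as the data set optimised it on its own). For the way back it gives a reverse barrier of 57.7 kcal/mol in electronic energy at B3LYP-D3/TZVP in the gas phase (above the product as the data set optimised it on its own).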